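Bonds to make and break in `c1coc([C:8]2([N+:5](=[O:9])[O-:6])CCC[CH2:4]2)c1>>[O:9]=[N:5][OH:6].c1coc([C:8]2=[CH:4]CCC2)c1`: H4-O6 forms, while H4-C4 and C8-N5 break. As drawn, from left to right, this step is a five-centre loss of nitrous acid from a nitroalkane. The reactant `[O:9]=[N+:5]([O-:6])[C:8]1(c2ccco2)CCC[CH2:4]1` is a cyclopentane. One ring carbon, C8, bears no hydrogen: it holds the nitro group through N5 and a furan ring through the furan carbon next to the furan oxygen, and its two remaining bonds lie in the five-membered ring. C4 is a ring neighbour of C8, a methylene carbon, and H4 is one of its two hydrogens. N5 carries a formal positive charge and is bound to O9 by a double bond and to O6 by a single bond; O6 carries the formal negative charge. The products are `[O:9]=[N:5][OH:6]` and `[CH:4]1=[C:8](c2ccco2)CCC1`. In `[CH:4]1=[C:8](c2ccco2)CCC1`, C4-C8 rises to a double bond; C8 bears the furan ring and C4 bears one hydrogen, in a cyclopentene ring. In `[O:9]=[N:5][OH:6]`, O6 bears the former H4, and N5 and O6 have no formal charge. Barriers from the reactant at its lowest located minimum, in electronic energy, in the gas phase, on geometries optimised at B3LYP-D3(BJ)/def2-SVP. At B3LYP-D3(BJ)/def2-SVP this step's barrier is 33.4 kcal/mol, at ωB97M-V/def2-TZVP 38.6 kcal/mol: a move by +5.2 kcal/mol. Its class, 94 steps computed alike, has a median of +3.1 kcal/mol for that change, with eight of ten from +2.5 kcal/mol to +4.5 kcal/mol: this step lies over the upper end of that span. The barrier at ωB97M-V/def2-TZVP of a next step computed alike is estimated by its barrier at B3LYP-D3(BJ)/def2-SVP with the class's median added, give or take 1.4 kcal/mol: for eight of ten or more of the counted steps the allowance was enough. If nothing is added, this step's barrier at B3LYP-D3(BJ)/def2-SVP is 5.2 kcal/mol off the one at ωB97M-V/def2-TZVP; the sum with the median is 36.5 kcal/mol, 2.1 kcal/mol the distance left: outside the allowance. This step is not among the 94 steps counted.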